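`CC(C)(C)OC[CH2:7][C:8](=O)[N:2]=[N+:9]=[N-:1]`

The reacting atoms lie at one end of an open chain: the carbonyl carbon C8 bears an azide group through N2, and the methylene carbon C7 stands next to C8. One further methylene group separates C7 from the oxygen of a tert-butyl ether. The step as drawn is `CC(C)(C)OC[CH2:7][C:8](=O)[N:2]=[N+:9]=[N-:1]>>CC(C)(C)OC[CH2:7][N:2]=[C:8]=O.[N:9]#[N:1]`. As drawn, from left to right, this step is a Curtius rearrangement.

The left side holds one molecule, the acyl azide `CC(C)(C)OC[CH2:7][C:8](=O)[N:2]=[N+:9]=[N-:1]`. Its azide group is a chain of three nitrogen atoms, N2, N9 and N1, drawn with a formal positive charge on N9 and a formal negative charge on N1. The right side holds two molecules: the isocyanate `CC(C)(C)OC[CH2:7][N:2]=[C:8]=O` and dinitrogen `[N:9]#[N:1]`, which consists of N9 and N1. One bond is new on the product side, C7-N2, and it places the carbon chain on the nitrogen atom that carried the azide link to C8. Two bonds are gone: C7-C8, the link between the methylene carbon and the carbonyl carbon, and N2-N9, drawn double in the azide group. C8-N2, drawn single in the acyl azide, rises to a double bond. N9-N1, drawn double on the left, rises to a triple bond. Neither product carries a formal charge.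

The two reaction energies told here are taken between the separate, relaxed molecules of the two sides, as the product side's energy less the reactant side's; the class is one in which one molecule becomes two; energies, geometries and harmonic frequencies alike come from B3LYP-D3(BJ)/def2-SVP, gas phase; each species counts as an ideal gas at 1 atm, 298.15 K. The correction of this step is -11.1 kcal/mol: its reaction energy is -45.3 kcal/mol in electronic energy and -56.4 kcal/mol in free energy. The entropy term alone comes to -9.8 kcal/mol: two molecules move and turn freely where one did, and what was vibration is now free motion; the rest of the correction, -1.3 kcal/mol, is zero-point energy and thermal enthalpy. Across all classes, over 8,144 computed steps in which one molecule becomes two (none larger than 24 non-hydrogen atoms), the median of the corrections is -15.1 kcal/mol and four in five fall between -17.1 kcal/mol and -13.3 kcal/mol; a step of an unknown class can go by this: take 15.1 kcal/mol off its electronic reaction energy, give or take 2.0 kcal/mol. That margin comes from the steps counted, most of which lose a small molecule, and does not hold for every class: many steps that split a molecule take off about 18 kcal/mol. For the 224 steps counted in this class alone the correction has a median of -12.7 kcal/mol and spans -13.3 kcal/mol to -12.0 kcal/mol in four cases of five; this step lies over that range. The reaction energy in free energy of a further step of this class is estimated by its electronic reaction energy less 12.7 kcal/mol, the margin being 0.7 kcal/mol (how far that range reaches from its median); the two margins come from how far the corrections scatter; the error of the level itself is in neither. For this step the coarser estimate is -60.4 kcal/mol, the computed value -56.4 kcal/mol: 4.0 kcal/mol away, outside the coarser rule's margin of 2.0 kcal/mol. With the class's median instead, -45.3 kcal/mol less 12.7 kcal/mol makes -58.0 kcal/mol, 1.6 kcal/mol away from the computed -56.4 kcal/mol, outside the class's margin of 0.7 kcal/mol; here the class's rule comes nearer. With the geometries unchanged, a better level, ωB97M-V/def2-TZVP, gives this step an electronic reaction energy of -53.9 kcal/mol.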